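Let us start with what the drawing tells us. The reactant is `C=[CH:3][C:4](=O)/[C:2](N)=[CH:7]/N`. C4 is a carbonyl carbon, and it sits between two carbon neighbours: on one side C3, the inner carbon of a vinyl group, and on the other side C2. C2 bears an amino group and is drawn with a double bond to C7. C7 carries a hydrogen and an amino group of its own. So we have a ketone flanked by a vinyl group and by a diamino-substituted alkene.

Now the product, `C=[CH:3][C@:2]1(N)[C:4](=O)[C@H:7]1N`. Here C2, C4 and C7 make up a three-membered ring, with the carbonyl oxygen still on C4. The vinyl group has changed its place of attachment: C3 now hangs on C2, beside the amino group that was there already.

We go through the bonds one at a time. C4-C7 forms, and that closes the small ring. C2-C3 forms, and this gives the vinyl group its new home. C4-C3 breaks, which takes the vinyl group off the carbonyl carbon. C2-C7 drops to a single bond. At the saddle point the reacting atoms C2, C3, C4 and C7 form a ring of four atoms.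

The saddle point and the minima on both sides of it were optimised at B3LYP-D3(BJ)/def2-SVP in the gas phase, and every other level we bring in is a single point on those structures. What is open, then? How high is the climb to this saddle point? How far does the number depend on the level at which we evaluate it? Where does the product lie relative to the reactant?

Before any number goes on the board, we fix our convention: energies are given in electronic energy at B3LYP-D3(BJ)/def2-SVP in the gas phase, unless something else is named, and a barrier is counted from the minimum at the reactant end of the path.

We take the shifts one level after another, beginning with the same basis set. For this saddle point, set against B3LYP-D3(BJ)/def2-SVP, B3LYP/def2-SVP//B3LYP-D3(BJ)/def2-SVP moves the barrier, counted from the minimum at the reactant end of the path, by 0.6 kcal/mol, which counts as about the same, both in electronic energy in the gas phase. Moving on to the next name on our board, set against B3LYP-D3(BJ)/def2-SVP, M06-2X/def2-TZVP//B3LYP-D3(BJ)/def2-SVP lowers the barrier, counted from the minimum at the reactant end of the path, by 3.9 kcal/mol, both in electronic energy in the gas phase. For the remaining level, set against B3LYP-D3(BJ)/def2-SVP, ωB97M-V/def2-TZVP//B3LYP-D3(BJ)/def2-SVP lowers the barrier, counted from the minimum at the reactant end of the path, by 2.8 kcal/mol, both in electronic energy in the gas phase.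

With the shifts written down, we put the barriers beside them in the same order: keeping the structures of the saddle point and of the minima on both sides as B3LYP-D3(BJ)/def2-SVP gave them, the barrier in electronic energy above the minimum at the reactant end of the path in the gas phase is 93.5 kcal/mol at B3LYP-D3(BJ)/def2-SVP, 92.9 kcal/mol at B3LYP/def2-SVP, 89.6 kcal/mol at M06-2X/def2-TZVP and 90.7 kcal/mol at ωB97M-V/def2-TZVP.

That leaves the question about the product end of the path. At the geometry's own level the computed step has a reaction energy of 44.0 kcal/mol in electronic energy between the minima at the two ends of the path at B3LYP-D3(BJ)/def2-SVP in the gas phase. The next entry is a reaction energy of 44.5 kcal/mol in electronic energy between the minima at the two ends of the path at B3LYP/def2-SVP//B3LYP-D3(BJ)/def2-SVP in the gas phase. Then comes a reaction energy of 40.3 kcal/mol in electronic energy between the minima at the two ends of the path at M06-2X/def2-TZVP//B3LYP-D3(BJ)/def2-SVP in the gas phase. We close the column with a reaction energy of 39.4 kcal/mol in electronic energy between the minima at the two ends of the path at ωB97M-V/def2-TZVP//B3LYP-D3(BJ)/def2-SVP in the gas phase.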